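`COC(=O)C[n:2]1[n:7][n:6][c:3](C(=O)OC)[n:5]1`

I read the drawing before anything else. The ring has five atoms: N2, N7, N6, C3 and N5. N2 carries a methylene group, and that methylene bears a methyl ester. C3 carries a methyl ester directly. N5 stands between N2 and C3 and carries no group. N6 and N7 are bonded to each other and carry no group either.

I write the step down: `COC(=O)C[n:2]1[n:7][n:6][c:3](C(=O)OC)[n:5]1>>COC(=O)C[N-:2][N+:5]#[C:3]C(=O)OC.[N:7]#[N:6]`. The step drawn here, read from left to right, is a loss of dinitrogen from a 2,5-disubstituted tetrazole to a nitrile imine.

Now I count what must go. Two bonds break: C3-N6 and N2-N7. N6 and N7 leave as dinitrogen. N2, N5 and C3 stay as one chain, with both ester-bearing groups still in place.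

Before any number, I go through what the forecaster reasoned from the structures. The forecaster reasoned that the ring would give up its stabilisation before the dinitrogen was formed. It expected the ester on C3 to spread charge in the new fragment. It expected the ester-bearing methylene on N2 to pull density from the anionic end. It reasoned that these two groups would bring the barrier down somewhat. The forecaster judged that a nitrogen-nitrogen bond in the ring would be weaker than the carbon-nitrogen bond. It expected N2-N7 to lengthen ahead of C3-N6. It pictured one stage through a single transition state, with no minimum on the way. It thought the path would climb in electronic energy until dinitrogen and the fragment were complete. It concluded that the transition state would be central.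

Now I walk the path. The charges are IAO charges and the bond orders are of Wiberg's kind, in the IAO basis. What follows is electronic energy at B3LYP-D3(BJ)/def2-SVP in the gas phase wherever nothing else is named, with each barrier counted from the minimum at the reactant end of the path.

My eye goes to C3-N6 and N2-N7. 3% into the stretch of the path in which the bonds change, the electronic energy at B3LYP-D3(BJ)/def2-SVP in the gas phase stands at 9.3 kcal/mol above the minimum at the reactant end of the path; C3-N6 is 1.37 Å long (bond order 1.28), N2-N7 is 1.47 Å long (1.12).

Do these two bonds change together or one after the other? The blind forecast that N2-N7 would change before C3-N6 along the path holds: along the path C3-N6 lags behind N2-N7. N2-N7 is half changed at 27% of the stretch of the path in which the bonds change, and C3-N6 is half changed at 61% of that stretch.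

I stay with the same two bonds. Where does the transition state lie? The transition state comes at 67% of that stretch. There I read C3-N6 and N2-N7 again. 67% into the stretch of the path in which the bonds change, the electronic energy at B3LYP-D3(BJ)/def2-SVP in the gas phase stands at 39.4 kcal/mol above the minimum at the reactant end of the path; C3-N6 is 1.80 Å long (bond order 0.49), N2-N7 is 2.30 Å long (0.24).

How high is the climb to this point? The calculation gives a barrier in electronic energy above the minimum at the reactant end of the path at ωB97M-V/def2-TZVP//B3LYP-D3(BJ)/def2-SVP in the gas phase that comes to 47.4 kcal/mol. Beside it stands a barrier in electronic energy above the minimum at the reactant end of the path at B3LYP-D3(BJ)/def2-SVP in the gas phase that comes to 39.4 kcal/mol. The blind forecast of 36.0 kcal/mol for the barrier in electronic energy above the minimum at the reactant end of the path at B3LYP-D3(BJ)/def2-SVP in the gas phase lies 3.4 kcal/mol under the calculated value.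

As for the place of the transition state, the blind forecast that the transition state would be central does not hold: the two breaking bonds have made 73% of their change in bond order at the transition state, on average: by that measure (under 40% early, over 60% late) it is late; where it lies on the way, in per cent of the stretch, is another measure. The blind forecast that the path would run in one stage does not hold: the path runs in two stages through a single transition state, with no minimum between them.

The point at 67% of the stretch of the path in which the bonds change is not the path's end: its energy stands 20.7 kcal/mol above the minimum at the product end of the path. The blind forecast that the path would climb until dinitrogen and the fragment were complete does not hold at this level: the energy peaks before then. The calculation puts the step at a reaction energy of 18.7 kcal/mol in electronic energy between the minima at the two ends of the path at B3LYP-D3(BJ)/def2-SVP in the gas phase.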